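As drawn, `FC(F)(F)Oc1cc[n:7][c:4]([N:2]=[N+:5]=[N-:8])c1>>FC(F)(F)Oc1cc[n:7]2[n:8][n:5][n:2][c:4]2c1` places an azide group on C4, directly beside the pyridine nitrogen N7. The step drawn here, read from left to right, is an azide-tetrazole ring closure. The azide chain runs N2, N5, N8, with N2 bound to C4, a formal positive charge on N5 and a formal negative charge on N8. N7 bears no substituent in the reactant. On the side of C4 away from N7 stands a ring carbon with hydrogen, and the next ring carbon carries the trifluoromethoxy group, joined through its oxygen. The one bond that forms is N7-N8, between the ring nitrogen and the terminal azide nitrogen. The product has no formal charges. It is a bicycle in which a five-membered ring of N7, N8, N5, N2 and C4 shares the atoms N7 and C4 with the six-membered ring of the reactant. C4-N2, a single bond in the reactant, gains double-bond character. Barriers are heights above the reactant at its lowest located minimum; the geometries are those optimised in the gas phase, and a solvent model enters by single-point energies on them; the barriers told here are electronic energies, all at B3LYP-D3(BJ)/def2-SVP. The barrier of this step is 21.1 kcal/mol in the gas phase, 20.4 kcal/mol in a conductor-like polarizable continuum model of toluene; that makes a shift of -0.7 kcal/mol. In the class as counted, 414 steps, this change of medium moves the barrier by -0.6 kcal/mol in the median; -0.9 kcal/mol to -0.2 kcal/mol covers eight of ten steps; this step is one of the counted; it lies within that span. If a further step of this class is in question, take 0.6 kcal/mol off the value in the gas phase, and the result estimates that step's barrier in the conductor-like model of toluene; the margin on that is 0.4 kcal/mol, the farthest that the span runs from its median; the margin takes up the spread of the shift: how near a continuum model comes to a real solvent is another matter; more than half of the median shift is margin here (0.4 kcal/mol of 0.6 kcal/mol): the direction carries to a further step, the size much less so. This step's barrier by the rule is 21.1 kcal/mol less 0.6 kcal/mol, which is 20.5 kcal/mol; the barrier computed in the conductor-like model of toluene is 20.4 kcal/mol, and that leaves 0.1 kcal/mol, inside the margin; had nothing been taken off, 0.7 kcal/mol would lie between the two.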